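`O=C1CC[N+:5](=[CH2:2])[N-:7]1.C/[N:6]=[CH:4]/CC(F)F`

Let us begin with the ring of five atoms in which the bonds change: C2, N5, N7, N6 and C4. We write the reaction on the board with those labels: `O=C1CC[N+:5](=[CH2:2])[N-:7]1.C/[N:6]=[CH:4]/CC(F)F>>C[N:6]1[N:7]2C(=O)CC[N:5]2[CH2:2][C@H:4]1CC(F)F`. As drawn, from left to right, this step is a 1,3-dipolar cycloaddition of an azomethine imine to an imine. This way round is one of two ways in which these two partners could add; calculation alone does not settle which way such partners take in an experiment.

Now we read the drawing. On the left stands `[CH2:2]=[N+:5]1CCC(=O)[N-:7]1`, where C2 is a methylene end doubly bonded to N5. N5 carries the positive formal charge, and its neighbour N7 carries the negative one. N5 and N7 belong to a five-membered ring that also holds a carbonyl carbon and two methylene groups. The partner is `C/[N:6]=[CH:4]/CC(F)F`: N6 bears a methyl group and is doubly bonded to C4, and C4 bears a methylene group leading to a difluoromethyl end.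

Two bonds form, C2-C4 and N7-N6. C2-N5 drops to a single bond, and C4-N6 drops to a single bond. The drawn product, `C[N:6]1[C@H:4](CC(F)F)[CH2:2][N:5]2CCC(=O)[N:7]21`, has lost both formal charges, and its two five-membered rings share the N5-N7 bond. The saddle point between the two sides is the exo one.

So what do we mean by "the barrier" of this saddle point? From which zero do we count, in which kind of energy, and with which level? How far does the number move when the geometries stay put and only the level changes? And where does the step end?

We need a convention before any energy goes on the board: the level is ωB97M-V/def2-TZVP//B3LYP-D3(BJ)/def2-SVP in the gas phase, the energies are given in electronic energy and a barrier is counted from the separated molecules, unless something else is named. The calculation gives this saddle point a barrier of 17.7 kcal/mol at ωB97M-V/def2-TZVP//B3LYP-D3(BJ)/def2-SVP in the gas phase, in electronic energy, above the separated molecules.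

Next we keep the same geometries and swap the level alone. Side by side, on the geometries optimised at B3LYP-D3(BJ)/def2-SVP, the saddle point's and those of the minima on both sides, the barrier in electronic energy above the separated molecules in the gas phase comes to 11.6 kcal/mol at B3LYP-D3(BJ)/def2-SVP, 20.9 kcal/mol at B3LYP/6-31G(d), 11.6 kcal/mol at B3LYP-D3(BJ)/6-31G(d), 9.8 kcal/mol at PBE0-D3(BJ)/def2-SVP and 17.7 kcal/mol at ωB97M-V/def2-TZVP.

We now hold each of these against the level of the geometries themselves. Going through them in turn, with B3LYP-D3(BJ)/def2-SVP as the reference, B3LYP/6-31G(d)//B3LYP-D3(BJ)/def2-SVP gives a barrier, counted from the separated molecules, that is 9.3 kcal/mol higher, in electronic energy in the gas phase. Next, from B3LYP-D3(BJ)/def2-SVP to B3LYP-D3(BJ)/6-31G(d)//B3LYP-D3(BJ)/def2-SVP the barrier, counted from the separated molecules, moves by 0.0 kcal/mol: the two values count as about the same; both barriers are in electronic energy in the gas phase. Last of these, with B3LYP-D3(BJ)/def2-SVP as the reference, PBE0-D3(BJ)/def2-SVP//B3LYP-D3(BJ)/def2-SVP gives a barrier, counted from the separated molecules, that is 1.8 kcal/mol lower, in electronic energy in the gas phase.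

That leaves the question of where the step leads. We write down a reaction energy of -9.0 kcal/mol at B3LYP-D3(BJ)/def2-SVP in the gas phase, in electronic energy, between the minima at the two ends of the path. The step ends with a reaction energy of -12.5 kcal/mol at ωB97M-V/def2-TZVP//B3LYP-D3(BJ)/def2-SVP in the gas phase, in electronic energy, between the minima at the two ends of the path.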